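In `CC(C)(C)O[C:2](=[CH2:4])[CH-:7][N+:3](C)=[CH2:9]>>CC(C)(C)O[C:2]1=[CH:7][N:3](C)[CH2:9][CH2:4]1`, the bond to be made is C9-C4, and no bond breaks outright. As drawn, from left to right, this step is a 1,5-electrocyclisation of a C-vinyl azomethine ylide. The reactant, `[CH2:4]=[C:2]([CH-:7][N+:3](=[CH2:9])C)OC(C)(C)C`, is an open-chain molecule, neutral overall, that carries a formal positive charge on N3 and a formal negative charge on C7. The product, `C[N:3]1[CH:7]=[C:2](OC(C)(C)C)[CH2:4][CH2:9]1`, is an isomer of it: a five-membered ring with one nitrogen atom and no formal charge. In the reactant, C9 is a methylene end double-bonded to N3, and C4 is a methylene end double-bonded to C2. C9-C4 forms between these two ends and closes the ring. N3-C9 drops to a single bond, and C2-C4 drops to a single bond. C7-C2 rises to a double bond, the one double bond of the product. Both formal charges of the reactant are gone on the product side. C2 bears a tert-butoxy group, N3 bears a methyl group, and C7 bears one hydrogen atom. C9 and C4 each bear two hydrogen atoms on both sides. A single level serves throughout, B3LYP-D3(BJ)/def2-SVP in the gas phase, for geometries and harmonic frequencies too; a reaction energy here is the product side's energy less the reactant side's, taken between the reactant and the product, each at its lowest located minimum; throughout this class one molecule becomes another; each species counts as an ideal gas at 1 atm, 298.15 K. The electronic reaction energy of this step, -35.6 kcal/mol, becomes -32.8 kcal/mol in free energy: the correction amounts to +2.8 kcal/mol. +1.4 kcal/mol is the entropy term by itself: with the count of molecules unchanged, translation carries over and rotation nearly so; zero-point energy and thermal enthalpy make up the other +1.4 kcal/mol of the correction. Leaving the class aside and counting all 14,077 computed steps in which one molecule becomes another, none larger than 26 non-hydrogen atoms, 0.0 kcal/mol is the median correction, and from -1.7 kcal/mol to +2.8 kcal/mol lie four in five; a step of an unknown class can go by its electronic reaction energy alone, give or take 2.8 kcal/mol. Among 124 counted steps of this class the median correction is +2.7 kcal/mol; +2.1 kcal/mol to +3.2 kcal/mol holds four in five; this step lies inside that range. With the class known, add 2.7 kcal/mol to a further step's electronic reaction energy to get the one in free energy, with a margin of 0.6 kcal/mol (how far that range reaches from its median); such a margin covers the correction alone and says nothing of how accurate either reaction energy is. Here the rule by the count of molecules leaves -35.6 kcal/mol as it stands, and the calculation gives -32.8 kcal/mol: a gap of 2.8 kcal/mol, inside that rule's margin of 2.8 kcal/mol. The class's rule on this step: -35.6 kcal/mol plus 2.7 kcal/mol gives -32.9 kcal/mol, 0.1 kcal/mol from the computed -32.8 kcal/mol, inside the class's margin of 0.6 kcal/mol; the nearer estimate is the class's.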